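Let us begin with what the forecaster could see: the two structures and the bonds that change, and not one number from the calculation. We put the reaction on the board: `[c:3]1(ccc2[c:5](NC(/C2=C(/c2ccccc2)Nc2ccc(cc2)-n2c(CN3CCN(CC3)C)ccc2C)=O)[cH:6]1)C(=O)O.F[C:9](F)F>>O=C([C:3]1[C@@H:6]([C:5]2=C(C=C1)/C(C(=O)N2)=C(\c1ccccc1)Nc1ccc(cc1)-n1c(ccc1C)CN1CCN(CC1)C)[C:9](F)(F)F)O`

As drawn, the step is an attack of a small carbon radical on a ring carbon of a six-membered aromatic ring.

We read the drawing together. In the substrate, the ring carbon C6 carries a hydrogen and lies between C5, which bears the amide nitrogen, and C3, which bears the carboxyl group. C9 is the carbon of the trifluoromethyl radical. C6-C9 forms and no drawn bond breaks. In the product as drawn, C6-C3 and C5-C6 drop to single bonds, and C3 carries the unpaired electron.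

Now we follow the forecaster's thinking from those pictures alone. The forecaster reasoned that this electron-poor radical would add to the ring with only a small electronic barrier. The forecaster argued that the nitrogen on C5 would favour attack by an electrophilic radical. The forecaster expected the unpaired electron of the adduct to spread over C3, C5 and the conjugated system beyond them. That spread should bring the electronic barrier slightly below the one for plain benzene. The forecaster thought that the cost of bringing two separate species together would dominate the free energy barrier, and that low-frequency modes would recover a little of it. The forecaster also reasoned that the transition state should be early. An early transition state would leave the forming C6-C9 bond long, above a normal single bond.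

With that on the left of the board, we turn to the calculation on the right. For our energies, gas-phase free energy (298 K, 1 atm, low modes treated after Grimme) is meant, counted from the separated molecules. OrbMol v2 (a neural network potential) provided energies and coordinates.

For the step as a whole, we write down a -11.2 kcal/mol reaction energy, between the separate, relaxed molecules of the two sides. Next we ask how high the step stands, and the calculation puts a barrier of 14.1 kcal/mol on the board. The blind guess of 11.0 kcal/mol for the barrier proved 3.1 kcal/mol too low. A single initial conformer stands behind the barrier.

Now we look at the ring around the point of attack. The reactant has C5-C6 at 1.38 Å at the reactant end of the path and C6-C3 at 1.40 Å at the path's start. In the product we read C5-C6 at 1.49 Å at the path's end and C6-C3 at 1.51 Å at the path's end, and the new bond appears as C6-C9 at 1.54 Å at the product end.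

Finally we come to the saddle point between those two pictures. Its ring shows C5-C6 measuring 1.40 Å in the transition structure and C6-C3 at 1.42 Å in the transition state, and the forming bond stands with C6-C9 measuring 2.24 Å in the transition state. The forecast of 2.30 Å for C6-C9 proved 0.06 Å too long. The potential aims to copy ωB97M-V/def2-TZVPD. To match DFT on steps of this kind, the energy of the separated reactants was raised by four tenths of a kcal/mol.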